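A forecaster seeing these structures would think first of the acetyl group on the diazo carbon. The step in question is `CC(=O)[CH:6]=[N+:3]=[N-:7].C[C:9](C1CCC1)=[CH2:2]>>CC(=O)[C@H:6]1[N:3]=[N:7][CH2:2][C@:9]1(C)C1CCC1`. The step drawn here, read from left to right, is a 1,3-dipolar cycloaddition of a diazo compound to an alkene. In the notation used here, partner A is `CC(=O)[CH:6]=[N+:3]=[N-:7]`, which bears N3, C6 and N7, and partner B is `[CH2:2]=[C:9](C)C1CCC1`, which bears C2 and C9.

The structures can be read directly. C6 bears the acetyl group and a hydrogen, and N3 links C6 to the terminal N7. C9 bears a methyl group and a cyclobutyl ring, while C2 is the unsubstituted methylene end. The new bonds C6-C9 and N7-C2 close a ring of five atoms in the product, and C9 ends up as a quaternary carbon.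

The forecaster reasoned that the acetyl group would lower the frontier orbitals of the diazo compound. It reasoned that the methyl and cyclobutyl groups would raise the filled orbital of the alkene, and that the controlling contact would run from that filled orbital to the empty orbital of the diazo compound. The forecaster expected this electron-rich alkene to bring the barrier down. It expected the substitution at C9 and the electron-poor diazo compound to push the barrier up. The loss of conjugation of the carbonyl group at C6 and the s-trans arrangement should add a further penalty. The forecaster concluded that these effects would balance at a single estimate for the enthalpy barrier.

For the geometry, the forecaster reasoned that the substitution at C9 would keep C6-C9 long at the saddle point. N7-C2 at the unsubstituted methylene end should be the shorter of the two. Both forming bonds should remain well beyond their product distances with the alkene only modestly pyramidalized, and the forecaster concluded that the transition state would be early.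

The bond to the substituted carbon is the place to begin with the calculation. The optimised structure has C6-C9 measuring 2.28 Å at the transition state, and the forecast of 2.55 Å for C6-C9 was 0.27 Å too long. The finished ring has C6-C9 measuring 1.55 Å at the product end of the path.

The other forming bond stands at the methylene end. The saddle point has N7-C2 measuring 2.12 Å at the transition state. The forecast of 2.20 Å for N7-C2 was 0.08 Å too long, which counts as a hit. The finished ring has N7-C2 measuring 1.48 Å at the product end of the path.

How far these bonds have come is a question of electronic structure, and the bond orders are of Wiberg's kind, in the IAO basis and the charges are IAO charges, at B3LYP-D3(BJ)/def2-SVP. The saddle point carries C6-C9 with a bond order of 0.33 at the transition state and N7-C2 with a bond order of 0.39. Among the bonds already present in the reactants stand C6-N3 with a bond order of 1.21, C9-C2 with a bond order of 1.49 and N3-N7 with a bond order of 2.25. In terms of progress, C6-C9 has made 35% of its change in bond order, and N7-C2 has made 40% of its change in bond order. At the transition state, N7-C2 and C6-C9 are about equally far along. On average the two forming bonds stand at 37% of their change in bond order at the transition state. The two forming bonds show a synchronicity of 0.94 at the transition state. The blind forecast that the transition state would be early holds: the saddle point is early. The path has a single stage.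

The energies remain. Unless the sentence names something else, read every energy as enthalpy at ωB97M-V/def2-TZVP on geometries from B3LYP-D3(BJ)/def2-SVP in the gas phase and every barrier as measured from the separated molecules. Across the two frontier pairings, the gap from the HOMO of partner A to the LUMO of partner B at B3LYP-D3(BJ)/def2-SVP, 7.4 eV, is larger than the gap from the HOMO of partner B to the LUMO of partner A at B3LYP-D3(BJ)/def2-SVP, 4.5 eV. For the cost of reaching the saddle point, the 26.1 kcal/mol of electronic energy to distort partner A, the 11.2 kcal/mol of electronic energy to distort partner B and the electronic interaction energy of -21.0 kcal/mol between them add up to the barrier of 16.3 kcal/mol in electronic energy above the separated molecules at B3LYP-D3(BJ)/def2-SVP in the gas phase. The step as a whole comes to a -27.3 kcal/mol reaction energy between the separate, relaxed molecules of the two sides, in enthalpy at ωB97M-V/def2-TZVP//B3LYP-D3(BJ)/def2-SVP in the gas phase. The climb to the saddle point, in enthalpy, comes out as a 21.8 kcal/mol barrier above the separated molecules, in enthalpy at ωB97M-V/def2-TZVP//B3LYP-D3(BJ)/def2-SVP in the gas phase. The blind forecast of 19.0 kcal/mol for the barrier in enthalpy above the separated molecules at ωB97M-V/def2-TZVP//B3LYP-D3(BJ)/def2-SVP in the gas phase was 2.8 kcal/mol too low.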